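`COC(=O)[N-:4][N+:8](C)=[CH2:2].CN(C)C(=O)[C:5]#[CH:6]`

C2-C6 and N4-C5 are the two bonds I have to make in `COC(=O)[N-:4][N+:8](C)=[CH2:2].CN(C)C(=O)[C:5]#[CH:6]>>COC(=O)[N:4]1[N:8](C)[CH2:2][CH:6]=[C:5]1C(=O)N(C)C`. The step drawn here, read from left to right, is a 1,3-dipolar cycloaddition of an azomethine imine to an alkyne. On the left stands the azomethine imine, a short open chain with a charge at each of its two nitrogens. N4 carries the formal negative charge and a methoxycarbonyl group, bonded through its carbonyl carbon. N8 carries the formal positive charge and a methyl group, and it is double-bonded to C2, a methylene end with two hydrogens. The other molecule on the left is an alkyne with a triple bond at the end of its chain: C6 carries one hydrogen, and C5 carries the dimethylamide group, again bonded through the carbonyl carbon. On the right stands a single neutral molecule, built on a five-membered ring of two nitrogens and three carbons. Nothing leaves either molecule, and no bond is lost outright. What has to give is part of two multiple bonds. C2-N8 drops to a single bond. C6-C5 goes from a triple bond to a double bond, and that is the one double bond in the ring. Both formal charges are gone on the product side. The methylene carbon C2 now has C6 as its carbon neighbour, while the ester-bearing N4 and the amide-bearing C5 are neighbouring ring atoms. Electronic energies in the gas phase are used throughout; reaction energies are differences between the separate, relaxed molecules of the two sides; the geometries come from B3LYP-D3(BJ)/def2-SVP and stay the same at both levels. From M06-2X/def2-TZVP to ωB97M-V/def2-TZVP this step's reaction energy goes from -60.3 kcal/mol to -64.0 kcal/mol; that is a shift of -3.7 kcal/mol. In this class, with 137 steps counted, the median shift is -3.2 kcal/mol, with eight of ten between -4.0 kcal/mol and -2.5 kcal/mol; this step is among those counted and lies inside that span. As to a further step of the class, the estimate of the reaction energy at ωB97M-V/def2-TZVP is the value at M06-2X/def2-TZVP less 3.2 kcal/mol; the margin is 0.8 kcal/mol, as far as that span reaches from the median; what the margin covers is the shift's spread among the counted steps, not the error of either level. This step by the rule: -60.3 kcal/mol less 3.2 kcal/mol comes to -63.5 kcal/mol, against -64.0 kcal/mol at ωB97M-V/def2-TZVP, 0.5 kcal/mol away, inside the margin.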